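`c1ccc([N+:8](=[CH2:5])[O-:2])cc1.C[CH:7]=[CH2:6]>>C[C@@H:7]1[O:2][N:8](c2ccccc2)[CH2:5][CH2:6]1`

`c1ccc([N+:8](=[CH2:5])[O-:2])cc1.CO[CH:7]=[CH2:6]>>CO[C@H:7]1[O:2][N:8](c2ccccc2)[CH2:5][CH2:6]1`

Read from left to right, both reactions drawn here are of one class: each is a 1,3-dipolar cycloaddition of a nitrone to an alkene.

Both the methyl member and the methoxy member start from one nitrone. Its methylene carbon C5 is double-bonded to the positively charged nitrogen N8, which also carries a phenyl group and the negatively charged oxygen O2. The dipole's reacting ends are C5 and O2, with N8 between them. The partner in each reaction is a terminal alkene, whose methylene end C6 is double-bonded to C7. In both members two bonds form: C5-C6 joins the two carbon ends, and O2-C7 joins the oxygen to the alkene's substituted carbon. C5-N8 drops to a single bond, and C6-C7 drops to a single bond; no bond breaks as drawn. The one group that is changed sits directly on C7, an atom that gains a bond. In the methyl member the alkene is propene, with a methyl group on C7; in the methoxy member it is methyl vinyl ether, with a methoxy group bound to C7 through its own oxygen. Each product is a saturated ring of five atoms, running O2, N8, C5, C6, C7, and has no formal charges. The phenyl group stays on N8, and the varied group stays on C7, next to O2 in the ring.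

No lower barrier is named where the two lie within 1.0 kcal/mol; the barriers are given in electronic energy, in the gas phase; the zero of both barriers is the separated molecules; one set of geometries, from B3LYP-D3(BJ)/def2-SVP, serves both levels.

At B3LYP-D3(BJ)/def2-SVP the barrier is 4.5 kcal/mol for the methyl member and 2.0 kcal/mol for the methoxy member: the two lie 2.5 kcal/mol apart, and the methoxy member has the lower barrier.

The methyl member's barrier stands at 10.4 kcal/mol and the methoxy member's at 8.7 kcal/mol at ωB97M-V/def2-TZVP; between the two lies a gap of 1.7 kcal/mol, the methoxy member being the lower.

The barriers move by +5.9 kcal/mol for the methyl member and by +6.7 kcal/mol for the methoxy member between B3LYP-D3(BJ)/def2-SVP and ωB97M-V/def2-TZVP; the methoxy member's barrier less the methyl member's makes a gap of -2.5 kcal/mol before the change and of -1.7 kcal/mol after, a move of 0.8 kcal/mol.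

With 203 pairs of 275 reactions of this class counted, barriers move by 5.3 kcal/mol in the median, gaps by 0.6 kcal/mol, each taken without its sign; in eight of ten pairs the gap moves by 1.1 kcal/mol at most; 133 of the pairs have a gap that is called at B3LYP-D3(BJ)/def2-SVP: at ωB97M-V/def2-TZVP the order is kept in 106 of these, turned round in none and too close to call in 27; this pair is among those counted.

With a further pair of the class in view, the gap at ωB97M-V/def2-TZVP is estimated as the gap at B3LYP-D3(BJ)/def2-SVP, plus or minus 1.1 kcal/mol in eight cases of ten; the barriers themselves move at least twice as far: 5.3 kcal/mol in the median against 0.6 kcal/mol; what is counted is what the change of level does to a pair's gap, not the error of either level.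

Worked on this pair: a move of 0.8 kcal/mol, within the allowance of 1.1 kcal/mol; the pair's order holds: the methoxy member has the lower barrier at B3LYP-D3(BJ)/def2-SVP and at ωB97M-V/def2-TZVP.

How often such an estimate holds was counted on some computed cases of the class; for further cases it may hold less often.

The members are compared by their endo transition states, and the exo ones are left out.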